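`C[C:5](=O)[C:7]1(C2CCCC2)[CH:2]=[CH:8][CH:3]=[CH:4]1>>C[C:5](=O)[C@@H:2]1[C:7](C2CCCC2)=[CH:4][CH:3]=[CH:8]1`

`C[C:5](=O)[C:7]1(C)[CH:2]=[CH:8][CH:3]=[CH:4]1>>C[C:5](=O)[C@@H:2]1[C:7](C)=[CH:4][CH:3]=[CH:8]1`

The two reactions shown share their class: either one, taken from left to right as drawn, is a [1,5]-sigmatropic shift of an acyl group around a cyclopentadiene ring.

The cyclopentyl member and the methyl member are built on one frame: a ring of five carbons, C7, C2, C8, C3 and C4, carrying an acetyl group whose carbonyl carbon is C5. On the left-hand side of each reaction, the acetyl group stands on C7, a ring carbon with no hydrogen. On the right-hand side, it stands on C2. The bond changes are the same for both members: C5-C2 is a new bond and C5-C7 is gone. C7-C4 and C8-C3 rise to double bonds, and C2-C8 and C3-C4 drop to single bonds.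

The one group that differs is the other substituent on C7: a cyclopentyl ring in the cyclopentyl member, a methyl group in the methyl member. On the left-hand side, it shares C7 with the acetyl group, on an atom whose bonds change. On the right-hand side, it stands on that same atom, now one end of the C7-C4 double bond and directly next to C2, the carbon that holds the acetyl group.

The four reaction energies are electronic energies, computed for the gas phase; the structures of reactants and products were optimised once, at B3LYP-D3(BJ)/def2-SVP, and both levels use them; reaction energies are ranked with their signs, the more negative being the lower, and not ranked at 1.0 kcal/mol or less apart; a reaction energy is, for both members, the difference between the reactant and the product, each at its lowest located minimum, left-hand side subtracted from right-hand side.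

The cyclopentyl member's reaction energy at B3LYP/def2-SVP amounts to -4.8 kcal/mol, the methyl member's to -3.4 kcal/mol: the cyclopentyl member is lower in reaction energy by 1.4 kcal/mol.

For the reaction energy at B3LYP-D3(BJ)/def2-SVP the calculation returns -2.8 kcal/mol for the cyclopentyl member and -2.8 kcal/mol for the methyl member: to the tenth the two values agree, too close to call.

On paper, the methyl member's reaction forwards and the cyclopentyl member's backwards add up to an exchange, whose energy is the methyl member's reaction energy less the cyclopentyl member's.

As the level changes, the cyclopentyl member's reaction energy shifts by +2.0 kcal/mol, the methyl member's by +0.6 kcal/mol; with its sign, the difference is +1.4 kcal/mol before and 0.0 kcal/mol after the change, 1.4 kcal/mol apart.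

For 155 pairs from 129 reactions of the class, one reaction energy shifts by 0.9 kcal/mol and a pair's difference by 0.3 kcal/mol (median sizes); in eight pairs out of ten the difference changes by 0.8 kcal/mol at most; for the 77 pairs that can be ranked at B3LYP/def2-SVP, the ranking at B3LYP-D3(BJ)/def2-SVP is the same in 66, reversed in none and too close to call in 11; this pair is part of that count.

Given a further pair from this class, estimate the difference at B3LYP-D3(BJ)/def2-SVP by the one at B3LYP/def2-SVP; eight times out of ten the two lie within 0.8 kcal/mol; in 66 of the 77 ranked pairs the lower member stays the same; for a single reaction energy the median shift is 0.9 kcal/mol, two times the difference's 0.3 kcal/mol or more; the accuracy of either level is not what these counts test.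

In this pair the difference changes by 1.4 kcal/mol, outside the rule's 0.8 kcal/mol; at B3LYP/def2-SVP the lower reaction energy belongs to the cyclopentyl member; at B3LYP-D3(BJ)/def2-SVP the call is too close.

How often such an estimate holds was counted on some computed cases of the class; for further cases it may hold less often.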